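We start with the bonds on the board, `COC(=O)O[C:7]1=[CH:2][C@:5](C)([C:4](=O)OC)[CH:1]=[CH:6]1>>COC(=O)O[C:7]1=[CH:6][CH:1]=[C:5](C)[C@H:2]1[C:4](=O)OC`: C4-C2 forms and C4-C5 breaks. The step drawn here, read from left to right, is a [1,5]-sigmatropic shift of an acyl group around a cyclopentadiene ring. Let us read the ring. It has five carbons: C7, C2, C5, C1 and C6. C5 carries a methyl group and the ester group, whose carbonyl carbon is C4. C7 carries the carbonate oxygen, and C2 carries a hydrogen that it keeps. C5 and C2 are neighbours in the ring, and C4 travels from the one to the other. Around the ring the drawing changes too: C5-C1 rises to a double bond, C7-C6 rises to a double bond, C2-C7 drops to a single bond and C6-C1 drops to a single bond.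

We have one saddle point here and several numbers that can be called its barrier. How high is it? How far does the number move when we change the kind of energy? How far does it move when we change the method on the same structures?

What follows is electronic energy at ωB97M-V/def2-TZVP on geometries from B3LYP-D3(BJ)/def2-SVP in the gas phase wherever nothing else is named, with each barrier counted from the reactant at its lowest located minimum. For the bare electronic energy, the calculation gives a barrier of 31.8 kcal/mol in electronic energy above the reactant at its lowest located minimum at ωB97M-V/def2-TZVP//B3LYP-D3(BJ)/def2-SVP in the gas phase.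

Now we walk along the kinds of energy. Adding zero-point energy, we write a barrier of 30.4 kcal/mol in electronic energy with zero-point energy above the reactant at its lowest located minimum at ωB97M-V/def2-TZVP//B3LYP-D3(BJ)/def2-SVP in the gas phase. Enthalpy comes next, with a barrier of 30.2 kcal/mol in enthalpy above the reactant at its lowest located minimum at ωB97M-V/def2-TZVP//B3LYP-D3(BJ)/def2-SVP in the gas phase. The next quantity is the one that enters the rate constant: the difference between the saddle point and the reactant at a given temperature and standard state. With harmonic modes throughout, we get a barrier of 30.9 kcal/mol in free energy (harmonic, 1 atm) above the reactant at its lowest located minimum at ωB97M-V/def2-TZVP//B3LYP-D3(BJ)/def2-SVP in the gas phase. Treating the low modes after Grimme, we arrive at a barrier of 30.5 kcal/mol in free energy (low modes after Grimme, 1 atm) above the reactant at its lowest located minimum at ωB97M-V/def2-TZVP//B3LYP-D3(BJ)/def2-SVP in the gas phase. Turning to the other standard state, we note a barrier of 30.9 kcal/mol in free energy (harmonic, 1 M) above the reactant at its lowest located minimum at ωB97M-V/def2-TZVP//B3LYP-D3(BJ)/def2-SVP in the gas phase. With the low modes treated after Grimme once again, we note a barrier of 30.5 kcal/mol in free energy (low modes after Grimme, 1 M) above the reactant at its lowest located minimum at ωB97M-V/def2-TZVP//B3LYP-D3(BJ)/def2-SVP in the gas phase.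

Next we turn to the method. Keeping the structures of the saddle point and of the minima on both sides as B3LYP-D3(BJ)/def2-SVP gave them, the barrier in electronic energy above the reactant at its lowest located minimum in the gas phase is 28.7 kcal/mol at B3LYP-D3(BJ)/def2-SVP, 28.7 kcal/mol at B3LYP/6-31G(d), 29.0 kcal/mol at B3LYP-D3(BJ)/6-31G(d), 29.6 kcal/mol at M06-2X/6-31G(d) and 31.8 kcal/mol at ωB97M-V/def2-TZVP. Now we take the entries one at a time against the level of the geometries. In electronic energy in the gas phase, the change from B3LYP-D3(BJ)/def2-SVP to B3LYP/6-31G(d)//B3LYP-D3(BJ)/def2-SVP moves the barrier, counted from the reactant at its lowest located minimum, by 0.0 kcal/mol, which counts as about the same. Next, in electronic energy in the gas phase, the change from B3LYP-D3(BJ)/def2-SVP to B3LYP-D3(BJ)/6-31G(d)//B3LYP-D3(BJ)/def2-SVP moves the barrier, counted from the reactant at its lowest located minimum, by 0.3 kcal/mol, which counts as about the same. For the third entry, in electronic energy in the gas phase, the change from B3LYP-D3(BJ)/def2-SVP to M06-2X/6-31G(d)//B3LYP-D3(BJ)/def2-SVP moves the barrier, counted from the reactant at its lowest located minimum, by 0.9 kcal/mol, which counts as about the same.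

That brings us to where the step leads. The path shows a reaction energy of -4.9 kcal/mol in electronic energy between the minima at the two ends of the path at B3LYP-D3(BJ)/def2-SVP in the gas phase. The step has a reaction energy of -2.9 kcal/mol in electronic energy between the minima at the two ends of the path at ωB97M-V/def2-TZVP//B3LYP-D3(BJ)/def2-SVP in the gas phase.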